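`C[CH:8]([OH:3])[C:2](C)(N)[CH2:7]N`

C8 carries a methyl group and the hydroxyl oxygen O3. Its neighbour C2 carries a methyl group, an amino group and C7, the methylene carbon of an aminomethyl group. The step as drawn is `C[CH:8]([OH:3])[C:2](C)(N)[CH2:7]N>>C[CH:8]([CH2:7]N)[C:2](C)(N)[OH:3]`. The two groups trade places across the bond between C2 and C8: C8-O3 and C2-C7 break, while C8-C7 and C2-O3 form. At the transition state the reacting atoms make a ring of four atoms.

What should such an exchange look like from the structures alone? The forecaster reasoned that two bonds would have to break and two would have to form in one neutral molecule. It expected the exchange to be costly because no charged or radical centre would lower the cost. The forecaster argued that oxygen would bridge the two carbons readily through its lone pairs. It expected C8-O3 to stretch before C2-O3 grew. The forecaster pictured the oxygen exchange largely done at the transition state. The carbon exchange would then finish in a second phase, giving a path in two stages. The forecaster judged reactant and product to be of roughly equal stability, so the transition state should sit near the middle of the path.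

For the numbers that follow, unless something else is named, an energy here is an electronic energy at B3LYP-D3(BJ)/def2-SVP in the gas phase, and a barrier is counted from the minimum at the reactant end of the path. Bond orders are Wiberg bond orders in the IAO basis and charges are IAO charges.

Where do C8-O3 and C2-C7 stand on the way up? At 26% of the stretch of the path in which the bonds change the electronic energy at B3LYP-D3(BJ)/def2-SVP in the gas phase is 74.8 kcal/mol above the minimum at the reactant end of the path, with C8-C7 at 2.40 Å (bond order 0.09), C2-O3 at 2.42 Å (0.03), C2-C7 at 2.27 Å (0.51), C8-O3 at 1.74 Å (0.72).

Where on the path does the transition state come? The transition state comes at 43% of the stretch of the path in which the bonds change. The blind forecast that the transition state would be central holds: the four forming and breaking bonds have made 49% of their change in bond order at the transition state, on average: by that measure (under 40% early, over 60% late) it is central; where it lies on the way, in per cent of the stretch, is another measure.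

Which bonds are further along at that saddle point? At the transition state, C2-C7 is further along than C8-C7, and at the transition state, C8-C7 is less advanced than C8-O3.

How high is the saddle point? The calculation gives a barrier in electronic energy above the minimum at the reactant end of the path at ωB97M-V/def2-TZVP//B3LYP-D3(BJ)/def2-SVP in the gas phase that comes to 98.1 kcal/mol. The path's own profile has a barrier in electronic energy above the minimum at the reactant end of the path at B3LYP-D3(BJ)/def2-SVP in the gas phase that comes to 93.0 kcal/mol. The blind forecast of 65.0 kcal/mol for the barrier in electronic energy above the minimum at the reactant end of the path at B3LYP-D3(BJ)/def2-SVP in the gas phase came out 28.0 kcal/mol too low.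

In what sequence do the two bonds at O3 change? The blind forecast that C8-O3 would change before C2-O3 along the path holds: along the path C2-O3 lags behind C8-O3.

And how many stages does the path run in? The forecast that the path would run in two stages does not hold: along the path the bonds change in one stage.

What has become of C8-C7 and C2-O3 on the way down? At 99% of the stretch of the path in which the bonds change the electronic energy at B3LYP-D3(BJ)/def2-SVP in the gas phase is 21.2 kcal/mol above the minimum at the reactant end of the path, with C8-C7 at 1.54 Å (bond order 0.99), C2-O3 at 1.72 Å (0.74), C2-C7 at 2.56 Å (0.00), C8-O3 at 2.38 Å (0.02). The forecast that the oxygen exchange would finish before the carbon exchange does not hold: here C8-C7 is essentially complete while C2-O3 is still forming. At 99% of that stretch the path is not yet at its end: the energy there lies 23.4 kcal/mol above the minimum at the product end of the path. The step as a whole has a -2.2 kcal/mol reaction energy in electronic energy between the minima at the two ends of the path at B3LYP-D3(BJ)/def2-SVP in the gas phase.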